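Let us take this case from the side of somebody who had only the drawings. What could the forecaster see? The two reactants, `C[CH2:5][CH3:9]` and `ON[CH:2]=[O:8]`, the two products, `C[CH:5]1[O:8][CH:2]1NO` and `[CH4:9]`, and which bonds change. What could it not see? Any number of the calculation.

Read the drawings yourself. In the reactant C5 carries H5 and the methyl carbon C9. In the products C5-H5 breaks and C5-C9 breaks, while C9-H5 forms, and that gives methane. On the other side C5-C2 forms and C5-O8 forms, so a ring of three atoms closes, made of C5, C2 and O8.

How did the reasoning go? The forecaster reasoned that strong saturated bonds at the central carbon have to be given up while several bonds change at once. It thought that the hydroxyamino group would give hardly any help, and that the carbonyl oxygen would be a weak partner for the carbon. The forecaster concluded that the barrier should be very high. On the geometry, the forecaster argued that the propane side should be largely taken apart before the carbon could bond well to the carbonyl group. It therefore expected the bond to the methyl carbon to be strongly stretched, and it expected the bond to oxygen to be long but clearly forming. The forecaster judged that the product side should stand somewhat above the reactants, and it concluded that the transition state should be central.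

Now the calculation, geometry first. The saddle point shows C9-H5 at 1.26 Å and C5-C2 at 1.76 Å and C5-O8 at 2.44 Å and C5-H5 at 1.25 Å and C5-C9 at 1.80 Å at the transition state. You need a convention before you read bond orders: the charges are IAO charges and the bond orders are of Wiberg's kind, in the IAO basis, at B3LYP-D3(BJ)/def2-SVP on the data set's geometries. What do the two bonds to the carbonyl group look like? Here the bond order of C5-C2 at the transition state, 0.64, is larger than that of C5-O8, 0.12. On the oxygen side, C5-O8 stands at 13% of its change in bond order at the transition state, and at the transition state, C5-O8 is less advanced than C5-C9. Over the whole set, the several forming and breaking bonds have made 44% of their change in bond order on average at the transition state.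

How high is the climb? A word on conventions before any energy: the level is B3LYP-D3/TZVP in the gas phase and the energies are given in electronic energy, unless something else is named; a barrier is counted from the separate reactants, each as the data set optimised it on its own. The RGD1 data set gives the energies, at B3LYP-D3/TZVP; ours, on the set's geometries, are the bond orders and charges, at B3LYP-D3(BJ)/def2-SVP; the set assigned the saddle point to this reaction with a trained classifier, and it reports no path followed from it at a DFT level. The calculation gives a barrier in electronic energy at B3LYP-D3/TZVP in the gas phase (above the separate reactants, each as the data set optimised it on its own) that comes to 101.5 kcal/mol. Between the two sides it gives a reaction energy of 29.4 kcal/mol in electronic energy at B3LYP-D3/TZVP in the gas phase (between the molecules of the two sides, each as the data set optimised it on its own). For the way back it gives a 72.1 kcal/mol reverse barrier in electronic energy at B3LYP-D3/TZVP in the gas phase (above the separate products, each as the data set optimised it on its own).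

Now go through the items one at a time. On the barrier: the blind forecast of 92.0 kcal/mol for the barrier in electronic energy at B3LYP-D3/TZVP in the gas phase (above the separate reactants, each as the data set optimised it on its own) came out 9.5 kcal/mol too low. On the bond to the methyl carbon: the blind forecast of 2.15 Å for C5-C9 at the transition state came out 0.35 Å too long. On the bond to oxygen: the forecast of 2.05 Å for C5-O8 came out 0.39 Å too short. On the look of the saddle point: the blind forecast that the transition state would be central holds: this is a central transition state.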